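Bonds to sort out for `C/[CH:7]=[CH:2]/[CH:5]=[CH:4]\[C:9](C)=[C:8]=O>>C[C@H:7]1[CH:2]=[CH:5][CH:4]=[C:9](C)[C:8]1=O`: C8-C7 forms, and nothing breaks outright. C8-C9 drops to a single bond, C4-C5 drops to a single bond, and C2-C7 drops to a single bond. C9-C4 rises to a double bond, and C5-C2 rises to a double bond. The reactant is an open chain, a ketene joined to a diene. C8 is the ketene's central carbon and carries the oxygen; C9 is its outer carbon, with a methyl group on it and C4 as its other neighbour. The diene runs C4, C5, C2, C7, and C2 and C9 are drawn cis across C4-C5. C7, the far end of the diene, carries a methyl group and one hydrogen, and that methyl group is drawn E across C2-C7. The product is a ketone with a six-membered carbon ring. New at the reacting atoms: C7 is now a stereocentre, bonded to C8 as well as to its methyl group and hydrogen, and C8 is a ketone carbon between C7 and C9.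

This reaction's class has a card (the numbers of one class's reactions, counted together), which rests on 33 reactions of our own computing; each is, as drawn, a six-electron ring closure of a dienylketene to a cyclohexa-2,4-dienone; they all start from a dienylketene with an (E) methyl group on the diene's end carbon and a group on the ketene's outer carbon. Electronic energies throughout, at ωB97M-V/def2-TZVP//B3LYP-D3(BJ)/def2-SVP in the gas phase; barriers are measured from the minimum at the reactant end of the path. 8.9 kcal/mol is the card's median barrier, and 4.7 kcal/mol to 10.9 kcal/mol holds eight of ten of its barriers. For a member left out, the estimate by the others' median lies 1.6 kcal/mol from its calculated barrier on the mean; it comes within two kcal/mol for 67% of the members. Estimated from the other members alone, this reaction's barrier is 9.0 kcal/mol. The barrier that the calculation finds for this reaction is 8.9 kcal/mol. That lies inside the span of the card's middle eight tenths. By 0.1 kcal/mol the estimate is too high: a miss smaller than the card's mean error, 1.6 kcal/mol. At the saddle point, C8-C7 spans 2.16 Å to 2.32 Å over the card's middle eight tenths, is estimated at 2.23 Å and calculated at 2.24 Å.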